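How close can someone come to the barrier and the transition state of this step with nothing but the structures in hand?

The forecaster could see the structures, the bonds that change, the level, the medium and what was asked; it could see no number of the calculation. So let us put ourselves in that seat and look at the same drawing, slowly, before any energy enters. Here is the step as it lay on the page: `N#C[C:10]1=[C:7](C#N)[C@@H:1]2[CH2:11][CH2:8][C@H:4]1[CH:5]=[C:6]2OC(F)(F)F>>N#C[c:10]1[c:7](C#N)[cH:1][c:6](OC(F)(F)F)[cH:5][cH:4]1.[CH2:11]=[CH2:8]`.

The step drawn here, read from left to right, is a retro-Diels-Alder loss of an alkene from a bicyclooctadiene to an arene.

Read the left side atom by atom. A six-membered ring runs through C1, C7, C10, C4, C5 and C6. C1 and C4 are the bridgeheads, and a saturated bridge of two carbons, C11 and C8, links them. C7 and C10 share a double bond, and each carries a cyano group. C5 and C6 share the other double bond, and C6 carries the trifluoromethoxy group. On the right side, the six ring carbons form an arene and the two bridge carbons leave as ethylene. As drawn, C1-C11 and C4-C8 break, and C8-C11 rises to a double bond.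

From here, follow the forecaster's reasoning. The forecaster reasoned that forming the arene would supply a strong driving force. It judged that this gain would stand against the cost of breaking two carbon-carbon single bonds, and it inferred the height of the barrier from that balance. The forecaster thought that the two cyano groups and the trifluoromethoxy group would perturb an essentially neutral transition state only mildly. It expected C1-C11 and C4-C8 to stretch in one concerted event as the pi framework of the ring formed. The forecaster reasoned that C1-C11 would loosen slightly more easily than C4-C8 because C1 was flanked by the cyano-bearing C7 and the trifluoromethoxy-bearing C6. It expected C1-C11 to be the slightly longer of the two at the transition state. The forecaster reasoned that so strong a driving force should keep the transition state from being late, and it concluded that the transition state would be central.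

Now set the reasoning aside and turn to the calculation, one question at a time. The calculation locates a saddle point with a single imaginary frequency of 527i cm-1.

Begin with the two bridge bonds while they are still intact. The optimised reactant has a C1-C11 distance of 1.57 Å at the reactant end of the path and a C4-C8 distance of 1.57 Å.

Now move to the saddle point and take the bond at C1. Next comes a C1-C11 distance of 2.11 Å at the transition state. The forecast of 2.25 Å for C1-C11 was 0.14 Å too long, which counts as a hit.

The other bridge bond deserves the same care. Its value is a C4-C8 distance of 2.12 Å. The forecast of 2.18 Å for C4-C8 was 0.06 Å too long, which counts as a hit.

Distances are one measure, and you will want a second one for the look of the transition state. By bond order is meant the Wiberg bond order in the IAO basis, by charge the IAO charge, at B3LYP-D3(BJ)/def2-SVP.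

With that measure, the saddle point carries a bond order of 0.46 for C1-C11 at the transition state and a bond order of 0.46 for C4-C8. Elsewhere in the structure stand a bond order of 1.47 for C7-C10, a bond order of 1.60 for C5-C6 and a bond order of 1.44 for C8-C11. Back at the bridge, C1-C11 has made 52% of its change in bond order, and C4-C8 has made 52% of its change in bond order. The motion itself can be read from the imaginary mode, where C1-C11 makes up 50% of the stretching of the two breaking bonds in the imaginary mode. At the transition state, C4-C8 and C1-C11 are about equally far along, with a synchronicity of 1.00 at the transition state. The blind forecast that the transition state would be central holds: this is a central transition state.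

That leaves the question of energy, which we have held back until now. Unless something else is named, an energy here is a free energy (harmonic, 1 M) at ωB97M-V/def2-TZVP on geometries from B3LYP-D3(BJ)/def2-SVP in the gas phase, and a barrier is counted from the minimum at the reactant end of the path.

The step as a whole comes with a -3.4 kcal/mol reaction energy in free energy (harmonic, 1 M) between the minima at the two ends of the path at ωB97M-V/def2-TZVP//B3LYP-D3(BJ)/def2-SVP in the gas phase.

Last comes the climb itself. On the geometries optimised at B3LYP-D3(BJ)/def2-SVP, the saddle point's and those of the minima on both sides, the barrier in free energy (harmonic, 1 M) above the minimum at the reactant end of the path in the gas phase comes to 27.4 kcal/mol at B3LYP-D3(BJ)/def2-SVP, 31.5 kcal/mol at M06-2X/6-311+G(d,p), 32.8 kcal/mol at M06-2X/6-31G(d), 31.0 kcal/mol at M06-2X/def2-TZVP and 34.0 kcal/mol at ωB97M-V/def2-TZVP. The blind forecast of 33.0 kcal/mol for the barrier in free energy (harmonic, 1 M) above the minimum at the reactant end of the path at ωB97M-V/def2-TZVP//B3LYP-D3(BJ)/def2-SVP in the gas phase was 1.0 kcal/mol too low, which counts as a hit.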